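`C[CH:7]=[C:2]=O.N[C:4](O)=[O:8]`

The bonds that have to change run between C7, C2, C4 and O8 in `C[CH:7]=[C:2]=O.N[C:4](O)=[O:8]>>C[CH:7]1[C:2](=O)[O:8][C:4]1(N)O`. The steps of one class all share one pattern of changing bonds between the same elements; in this step a carbon-carbon bond forms, a carbon-oxygen bond forms, a carbon-carbon double bond becomes a single bond and a carbon-oxygen double bond becomes a single bond; the members are steps that start from two molecules, taken from a public data set and computed anew. In the steps of one class the same bonds change and the same ones share an atom; the members have at most 10 non-hydrogen atoms.

One molecule, `C[CH:7]=[C:2]=O`, is methylketene: C7, C2 and an oxygen stand in a line joined by two double bonds in a row, with a methyl group and one hydrogen on C7 and no substituent on C2. The other, `N[C:4](=[O:8])O`, is carbamic acid: C4 carries an amino group, a hydroxyl group and a double bond to O8. There are four changes to track on the drawing. C7-C4 forms, joining the end carbon of the ketene to the carbon of the acid. C2-O8 forms, joining the middle carbon of the ketene to the carbonyl oxygen of the acid. C7-C2 drops to a single bond, and C4-O8 drops to a single bond. At the saddle point the reacting atoms form a ring of four atoms. The product, `C[CH:7]1[C:2](=O)[O:8][C:4]1(N)O`, is a beta-lactone with a new four-membered ring of C7, C2, O8 and C4. In that ring C7 bears the methyl group and a hydrogen, C2 bears a carbonyl oxygen, and C4 bears the amino group and the hydroxyl group.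

On geometries from B3LYP-D3(BJ)/def2-SVP throughout: electronic energies in the gas phase, with barriers from the separated molecules. 35.4 kcal/mol at M06-2X/def2-TZVP, 35.2 kcal/mol at ωB97M-V/def2-TZVP: this step's barrier moves by -0.2 kcal/mol between the two. For that change the class's median is -1.5 kcal/mol over 193 steps computed alike; eight of ten lie between -2.3 kcal/mol and -0.9 kcal/mol; this step lies over the upper end of that span. The barrier at ωB97M-V/def2-TZVP of a next step computed alike is estimated by its barrier at M06-2X/def2-TZVP with the class's median added, give or take 0.8 kcal/mol: the sum lay that near in eight of ten or more of the steps counted. If nothing is added, this step's barrier at M06-2X/def2-TZVP is 0.2 kcal/mol off the one at ωB97M-V/def2-TZVP; the class's median added gives a sum of 33.9 kcal/mol, 1.3 kcal/mol away: outside the allowance; on this step the median added makes the miss larger, not smaller. This step is itself among the 193 steps counted.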